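I start with the two molecules: partner A is `[CH:8]#[C:5]C(C)(C)C1CCC1`, which bears C5 and C8, and partner B is `C[S:2][OH:4]`, which bears H4, S2 and O4. Their frontier orbitals come next. Partner A has the HOMO of partner A at -7.3 eV at B3LYP-D3(BJ)/def2-SVP and the LUMO of partner A at 1.3 eV at B3LYP-D3(BJ)/def2-SVP. Partner B has the HOMO of partner B at -6.1 eV at B3LYP-D3(BJ)/def2-SVP and the LUMO of partner B at -0.1 eV at B3LYP-D3(BJ)/def2-SVP. Which pairing of filled and empty orbital do I take? The gap from the HOMO of partner A to the LUMO of partner B at B3LYP-D3(BJ)/def2-SVP, 7.2 eV, and the gap from the HOMO of partner B to the LUMO of partner A at B3LYP-D3(BJ)/def2-SVP, 7.4 eV, are about the same. I keep the question of electron flow open and turn to the drawing.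

The step as drawn: `CC(C)(C1CCC1)[C:5]#[CH:8].C[S:2][OH:4]>>CC(C)(C1CCC1)/[CH:5]=[CH:8]/[S@:2](C)=[O:4]`.

The step drawn here, read from left to right, is a syn addition of a sulfenic acid to an alkyne over five centres, giving the vinyl sulfoxide.

Now I read the atoms. In partner B, S2 sits between O4 and a methyl group, and O4 carries H4. In partner A, C8 is the terminal carbon and bears one hydrogen. C5 is bonded to a quaternary carbon. That carbon bears two methyl groups and a four-membered ring. Two bonds form: C5-H4 and C8-S2. One breaks: O4-H4. C5-C8 is drawn triple on the left and double on the right, and S2-O4 goes from single to double. So H4 ends on the inner carbon, and sulfur ends on the terminal one.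

What do I need to know? How long are these bonds at the saddle point? How far has each come? Is there an intermediate on the way?

The optimised saddle point has lengths of 1.43 Å for C5-H4 and 2.37 Å for C8-S2 and 1.18 Å for O4-H4 at the transition state. For scale, the start has O4-H4 measuring 0.98 Å at the reactant end of the path. The finish has C5-H4 measuring 1.10 Å at the product end of the path and C8-S2 measuring 1.81 Å.

I want a firmer gauge of progress. Bond orders are Wiberg bond orders in the IAO basis and charges are IAO charges, at B3LYP-D3(BJ)/def2-SVP. C5-H4 has made 39% of its change in bond order at the transition state; C8-S2 has made 45% of its change in bond order; O4-H4 has made 40% of its change in bond order. What about the travelling hydrogen? Along the path O4-H4 and C5-H4 change together, and O4-H4 and C5-H4 are about equally far along at the transition state. Where does the saddle point lie between the ends? The transition state is central. And the intermediate? The path runs in one stage.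

Which atoms carry the motion across the saddle point? I find a single imaginary frequency of 1062i cm-1. Of the stretching of the three forming and breaking bonds in the imaginary mode, C5-H4 makes up 54%. Of the stretching of the three forming and breaking bonds in the imaginary mode, O4-H4 makes up 46%.

Which partner gives electrons? I check sulfur: I set S2 with a charge of 0.33 e at the reactant end of the path beside S2 with a charge of 0.63 e at the transition state. Then I check the inner carbon: I set C5 with a charge of -0.02 e at the reactant end of the path beside C5 with a charge of -0.17 e at the transition state.

Now the energy. Unless something else is named, barriers are counted from the complex of the two partners and given in electronic energy, in the gas phase, at ωB97M-V/def2-TZVP//B3LYP-D3(BJ)/def2-SVP. How high is the climb? The calculation gives a barrier of 22.8 kcal/mol above the complex of the two partners, in electronic energy at ωB97M-V/def2-TZVP//B3LYP-D3(BJ)/def2-SVP in the gas phase.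

What does it cost to bend each partner into shape? The electronic distortion energy of partner B at B3LYP-D3(BJ)/def2-SVP in the gas phase, 20.9 kcal/mol, is larger than that of partner A, 18.1 kcal/mol. Against that stands an electronic interaction energy of -30.2 kcal/mol between the two distorted partners at the transition state at B3LYP-D3(BJ)/def2-SVP in the gas phase.

Where does the step end? It ends with a -22.8 kcal/mol reaction energy between the minima at the two ends of the path, in electronic energy at ωB97M-V/def2-TZVP//B3LYP-D3(BJ)/def2-SVP in the gas phase.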